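On the board we have two molecules, and we look at what hangs on the atoms that will react. The diene `COC/[CH:5]=[CH:7]/[CH:4]=[CH:6]/C` carries a methyl group on its terminus C6 and a methoxymethyl group on its other terminus C5, with C4 and C7 between them. The aldehyde `FC(F)[CH:9]=[O:3]` has a difluoromethyl group on its carbonyl carbon C9, and O3 is the carbonyl oxygen.

Each terminus of the diene can meet either end of the carbonyl, and that gives us two pairings. In one pairing C6 bonds to C9 and C5 bonds to O3. In the other, C5 bonds to C9 and C6 bonds to O3. Either way a six-membered ring closes. C9-O3 drops to a single bond, as do C6-C4 and C7-C5, and C4-C7 rises to a double bond. Each pairing comes in two forms, endo and exo, named after the place of the difluoromethyl group. Path 1 is endo and path 2 is exo, both joining C6 to C9, and they lead to `COC[C@H:5]1[CH:7]=[CH:4][C@@H:6](C)[C@@H:9](C(F)F)[O:3]1` and `COC[C@@H:5]1[CH:7]=[CH:4][C@H:6](C)[C@@H:9](C(F)F)[O:3]1`. Path 3 is endo and path 4 is exo, both joining C5 to C9, and they lead to `COC[C@@H]1C=C[C@H](C)O[C@@H]1C(F)F` and `COC[C@H]1C=C[C@@H](C)O[C@@H]1C(F)F`.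

What would one expect from these drawings alone? Here the forecaster reasoned that the difluoromethyl group would make the carbonyl strongly electrophilic. C9 should then seek the more nucleophilic terminus of the diene. The forecaster thought that the methyl group on C6 would push electron density towards C5. The methoxymethyl group on C5 was thought to be only a weak donor. C5 should then be the richer terminus, and paths 3 and 4 should have the lower barriers. Paths 1 and 2 would fight that polarization and sit higher. Within each pairing exo should lie below endo, since an endo difluoromethyl group was expected to press against the groups on the diene. The forecaster expected that the gap between the pairings would exceed the gap between endo and exo. The full order was expected to be path 4, path 3, path 2, path 1, from the lowest barrier upward.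

One convention for the energies: unless something else is named, an energy here is an electronic energy at ωB97M-V/def2-TZVP on geometries from B3LYP-D3(BJ)/def2-SVP in the gas phase and a barrier is counted from the separated molecules. The blind forecast that the barriers would rise in the order path 4, path 3, path 2 and path 1 does not hold: in rising order of the barrier in electronic energy above the separated molecules at ωB97M-V/def2-TZVP//B3LYP-D3(BJ)/def2-SVP in the gas phase: path 1, 15.6 kcal/mol, and path 3, 16.0 kcal/mol, about the same; path 4, 17.1 kcal/mol; path 2, 19.4 kcal/mol.

Now we take the paths one at a time up to their saddle points, where the reacting atoms form a ring of six. The bond orders are of Wiberg's kind, in the IAO basis, at B3LYP-D3(BJ)/def2-SVP. We begin on the exo route joining C6 to C9, whose optimised structure has 2.11 Å for C6-C9 and 2.08 Å for C5-O3 at the transition state of path 2. C6-C9 has made 44% of its change in bond order, and C5-O3 has made 33% of its change in bond order.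

On the endo route joining C5 to C9, the calculation finds 2.02 Å for C5-C9 and 2.09 Å for C6-O3 at the transition state of path 3. C5-C9 has made 48% of its change in bond order, and C6-O3 has made 32% of its change in bond order. Here C5-C9 is further along than C6-O3 at the transition state of path 3.

The exo route joining C5 to C9 shows 2.09 Å for C5-C9 and 2.08 Å for C6-O3 at the transition state of path 4. C5-C9 has made 46% of its change in bond order, and C6-O3 has made 33% of its change in bond order.

The endo route joining C6 to C9 comes to 2.02 Å for C6-C9 and 2.11 Å for C5-O3 at the transition state of path 1. C6-C9 has made 48% of its change in bond order, and C5-O3 has made 31% of its change in bond order. Here too C6-C9 is further along than C5-O3 at the transition state of path 1. Stepping back from the four structures, the transition state is early in all four paths.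

We return to the barriers and set them side by side. For the two endo routes, the barrier in electronic energy above the separated molecules at ωB97M-V/def2-TZVP//B3LYP-D3(BJ)/def2-SVP in the gas phase of path 3 and that of path 1 lie 0.4 kcal/mol apart, which counts as about the same. Path 1 and path 3 lie too close to name a winner. Turning to the exo route joining C5 to C9, the barrier in electronic energy above the separated molecules at ωB97M-V/def2-TZVP//B3LYP-D3(BJ)/def2-SVP in the gas phase of path 4 lies 1.5 kcal/mol above that of path 1. For the exo route joining C6 to C9, the barrier in electronic energy above the separated molecules at ωB97M-V/def2-TZVP//B3LYP-D3(BJ)/def2-SVP in the gas phase of path 1 lies 3.8 kcal/mol below that of path 2. The four paths span a range of 3.8 kcal/mol between the lowest and the highest value of the barrier in electronic energy above the separated molecules at ωB97M-V/def2-TZVP//B3LYP-D3(BJ)/def2-SVP in the gas phase in the series.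

Last, we look at the products on the board. In rising order of the reaction energy in electronic energy between the separate, relaxed molecules of the two sides at ωB97M-V/def2-TZVP//B3LYP-D3(BJ)/def2-SVP in the gas phase: path 4, -34.6 kcal/mol, and path 3, -34.4 kcal/mol, and path 1, -34.2 kcal/mol, about the same; path 2, -32.8 kcal/mol.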